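Which bonds have to be made and which broken between the labelled atoms of `O=c1o[cH:5][cH:7][cH:4][cH:2]1.O=[N+]([O-])/[CH:6]=[CH:8]/C1CC1>>O=C1O[C@@H:5]2[CH:7]=[CH:4][C@H:2]1[C@@H:6]([N+](=O)[O-])[C@@H:8]2C1CC1`? The step drawn here, read from left to right, is a Diels-Alder reaction of a 2-pyrone with an alkene. Two bonds have to be made, C2-C6 and C5-C8, each joining a carbon of one molecule to a carbon of the other. Of the bonds drawn on the left, none is lost outright: C6-C8 drops to a single bond, as do C2-C4 and C7-C5, and C4-C7 rises to a double bond. The ring molecule on the left is the pyrone, a ring of five carbons and one oxygen. In it C5 is bonded to the ring oxygen, C2 is bonded to the carbonyl carbon, and C7 and C4 link C5 to C2. Its partner is a nitroalkene: C6 bears the nitro group, with a formal positive charge on nitrogen and a formal negative charge on one oxygen, and C8 bears a cyclopropyl group, the two substituents being drawn trans across C6-C8. Each of the four carbons C2, C5, C6 and C8 carries one hydrogen on both sides of the step. The right side holds one bicyclic molecule with C2 and C5 as bridgeheads. Three bridges of two atoms each join them: C4 and C7 with their double bond, C6 and C8 with their substituents, and the carbonyl carbon with the ring oxygen. C2, C5, C6 and C8 are drawn as stereocentres, each with a defined configuration. A reaction energy is the difference between the separate, relaxed molecules of the two sides; all energies are electronic energies in the gas phase; one set of geometries, optimised at B3LYP-D3(BJ)/def2-SVP, serves both levels. For this step the calculation gives a reaction energy of -13.3 kcal/mol at B3LYP/def2-SVP and of -24.1 kcal/mol at B3LYP-D3(BJ)/def2-SVP; that is a shift of -10.8 kcal/mol. Over 317 counted steps of this class, shifts run from -12.2 kcal/mol to -8.8 kcal/mol in eight cases of ten, with a median of -10.4 kcal/mol; this step is among those counted and lies inside that span. Given a further step of the class, take 10.4 kcal/mol off its reaction energy at B3LYP/def2-SVP to estimate the one at B3LYP-D3(BJ)/def2-SVP, give or take 1.8 kcal/mol, that span's farthest reach from its median; the margin tells how well the one level can stand in for the other in this class, not how accurate either is. This step by the rule: -13.3 kcal/mol less 10.4 kcal/mol comes to -23.7 kcal/mol, where B3LYP-D3(BJ)/def2-SVP gives -24.1 kcal/mol; the two values lie 0.4 kcal/mol apart, inside the margin.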